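`C[O:5][C@@H:9](C)[C@:1](C)(N)[CH2:6]N`

Four bonds are at stake, C9-C6, C1-O5, C1-C6 and C9-O5, and this drawing tells which way each one goes: `C[O:5][C@@H:9](C)[C@:1](C)(N)[CH2:6]N>>C[O:5][C@:1](C)(N)[C@@H:9](C)[CH2:6]N`. A class here gathers steps in which the same bonds change; in this step a carbon-carbon bond forms, a carbon-oxygen bond forms, a carbon-carbon bond breaks and a carbon-oxygen bond breaks; its fellow members are steps that start from one molecule, from two public data sets, recomputed here. The sorting looks at the changing bonds and at which of them share an atom, at nothing beyond in the molecule; the members hold up to 10 non-hydrogen atoms.

The reactant is an open chain with no charge drawn on it. C9 carries the methoxy group through its oxygen O5, along with a methyl group and one hydrogen. Its neighbour C1 has no hydrogen: it carries a methyl group, a primary amino group and the methylene carbon C6, and C6 holds the second primary amino group. The two amino nitrogens therefore sit on adjacent carbons. Two groups trade places across the neighbouring carbons C1 and C9. C9-O5 breaks and C1-O5 forms, so the methoxy group passes from C9 to C1. C1-C6 breaks and C9-C6 forms, so the aminomethyl group passes from C1 to C9. At the saddle point the reacting atoms C1, O5, C9 and C6 form a ring of four atoms. In the product C1 bears oxygen and nitrogen on the same carbon, beside its methyl group, and C9 bears the aminomethyl group, beside its methyl group and hydrogen. C9 now stands between the two carbons that hold the amino nitrogens.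

Gas phase, electronic energies, barriers from the minimum at the reactant end of the path; the geometries come from B3LYP-D3(BJ)/def2-SVP. +8.8 kcal/mol: by so much this step's barrier moves from B3LYP-D3(BJ)/def2-SVP, 72.4 kcal/mol, to ωB97M-V/def2-TZVP, 81.2 kcal/mol. That move has a median of +4.9 kcal/mol in its class (95 steps computed alike) and runs from +1.5 kcal/mol to +8.1 kcal/mol in eight of ten: this step lies over the upper end of that span. The barrier at ωB97M-V/def2-TZVP of a next step computed alike is estimated by its barrier at B3LYP-D3(BJ)/def2-SVP with the class's median added, give or take 3.4 kcal/mol: eight of ten or more of the counted steps lay inside. With nothing added this step's barriers at B3LYP-D3(BJ)/def2-SVP and at ωB97M-V/def2-TZVP lie 8.8 kcal/mol apart; the class's median added gives a sum of 77.3 kcal/mol, 3.9 kcal/mol away: outside the allowance. This step is itself among the 95 steps counted.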